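Only the structures and the bonds that change lay before the forecaster, along with the level and the medium; no number of the calculation was in view. The reaction as drawn is `C/[CH:1]=[CH:4]/[CH2:7][CH2:3]/[CH:6]=[CH:9]/Oc1ccccc1>>C[C@H:1]([CH:4]=[CH2:7])[C@H:9](Oc1ccccc1)[CH:6]=[CH2:3]`. The step drawn here, read from left to right, is a Cope rearrangement. Read by its labels, the chain runs from C1 through C4, C7, C3 and C6 to C9. A methyl group sits on C1, and a phenoxy group is joined to C9 through its oxygen. C7-C3 breaks and C1-C9 forms. C4-C7 and C3-C6 rise to double bonds, while C1-C4 and C6-C9 drop to single bonds.

The forecaster reasoned that neither group stood at an internal position that would tighten the transition state. It judged the methyl group to add only a small cost. The forecaster expected the phenoxy group to lose its conjugation with the C6-C9 double bond as C9 became saturated. It judged that trading two internal double bonds for two terminal ones would carry a further penalty. The barrier was therefore expected to lie near the intrinsic value for a chair rearrangement, perhaps a little above it. The forecaster pictured a nearly synchronous shift, with the breaking bond and the forming bond of similar length. It reasoned that the phenoxy group on C9 and the methyl group on C1 should stretch C1-C9 slightly beyond C7-C3. The forecaster concluded that bond formation and cleavage would have progressed to a like degree, and that the transition state would be central.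

The energies below follow one convention: unless something else is named, barriers are counted from the minimum at the reactant end of the path and given in electronic energy with zero-point energy, in the gas phase, at ωB97M-V/def2-TZVP//B3LYP-D3(BJ)/def2-SVP. Over this step, the calculation finds a barrier of 38.4 kcal/mol at ωB97M-V/def2-TZVP//B3LYP-D3(BJ)/def2-SVP in the gas phase, in electronic energy with zero-point energy, above the minimum at the reactant end of the path. The blind forecast of 32.0 kcal/mol for the barrier in electronic energy with zero-point energy above the minimum at the reactant end of the path at ωB97M-V/def2-TZVP//B3LYP-D3(BJ)/def2-SVP in the gas phase was 6.4 kcal/mol too low. For the step as a whole, the computed path has a reaction energy of 2.1 kcal/mol at ωB97M-V/def2-TZVP//B3LYP-D3(BJ)/def2-SVP in the gas phase, in electronic energy with zero-point energy, between the minima at the two ends of the path. The path has a single stage.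

The geometry of the saddle point comes next. There the reacting atoms C1, C4, C7, C3, C6 and C9 lie in a ring of six atoms, in a chair. For the new bond, the optimised product has C1-C9 at 1.54 Å at the product end of the path, and the saddle point has C1-C9 at 2.09 Å at the transition state. The forecast of 2.12 Å for C1-C9 was 0.03 Å too long, which counts as a hit. For the other bond, the optimised reactant has C7-C3 at 1.55 Å at the reactant end of the path, and the saddle point has C7-C3 at 2.16 Å at the transition state. The forecast of 2.02 Å for C7-C3 was 0.14 Å too short, which counts as a hit. C7-C3 at the transition state, 2.16 Å, is longer than C1-C9, 2.09 Å. The forecaster's guess that C1-C9 would be the longer of the two does not hold.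

Charges are IAO charges and bond orders are Wiberg bond orders in the IAO basis, at B3LYP-D3(BJ)/def2-SVP. How far have the bonds of the ring come at the saddle point? The two bonds that form and break show C1-C9 with a bond order of 0.46 at the transition state and C7-C3 with a bond order of 0.41. Within the ring, the calculation also has C4-C7 with a bond order of 1.49 and C3-C6 with a bond order of 1.49. The remaining two ring bonds carry C1-C4 with a bond order of 1.38 and C6-C9 with a bond order of 1.36. C1-C9 stands at 48% of its change in bond order, and C7-C3 stands at 58% of its change in bond order. On average the two forming and breaking bonds stand at 53% of their change in bond order, and the saddle point has a synchronicity of 0.90 at the transition state. On the look of the saddle point, the blind forecast that the transition state would be central holds: this is a central transition state.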